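The reaction `C=C/[CH:6]=[N+:7](/C)[CH2-:4].C[C:9]#[C:2]C=O>>C=C[C@H:6]1[N:7](C)[CH2:4][C:2](C=O)=[C:9]1C` shows its substituents plainly at each reacting atom. C6 carries a vinyl group and one hydrogen and is doubly bonded to N7, which bears a methyl group and a formal positive charge; N7 is joined in turn to C4, a methylene end with a formal negative charge. The first reactant is a neutral molecule with these opposite charges on neighbouring atoms, and C6, N7 and C4 form its three-atom reacting chain. The second reactant is an aldehyde with a carbon-carbon triple bond between C9 and C2: C9 bears a methyl group, and C2 bears the formyl group. Two bonds form, C6-C9 and C4-C2, and each links one end of the three-atom chain to one end of the triple bond. In the same step, C6-N7 drops to a single bond and C9-C2 drops to a double bond. The product holds a new ring of five atoms. In it, C6 is a saturated stereocentre, N7 a neutral amine nitrogen, and C4 a ring methylene. This reaction's class has a card (the numbers of one class's reactions, counted together), which rests on 33 reactions of our own computing; each is, as drawn, a 1,3-dipolar cycloaddition of an azomethine ylide to an alkyne; they all pair an azomethine ylide with ethyne or a disubstituted alkyne; for each the path counted is the one that takes the dipole in the form with the group on its substituted carbon end trans to its N-methyl group. At ωB97M-V/def2-TZVP//B3LYP-D3(BJ)/def2-SVP in the gas phase, all energies are electronic; a barrier counts from the separated molecules. From -4.0 kcal/mol to 3.3 kcal/mol run the middle eight tenths of the card's barriers; the median of all is 1.2 kcal/mol. On its own members, one left out at a time, the card's estimate errs by 2.0 kcal/mol on the mean and stays within two kcal/mol for 58% of them. Made without this reaction, the estimate is 1.2 kcal/mol. This reaction's own calculation finds a barrier of -5.0 kcal/mol. The minus sign means that the saddle point lies below the separated molecules, which first bind to a complex. Held against the range that eight in ten of the card's barriers fill, this barrier lies under its lower end. The estimate missed by 6.2 kcal/mol, too high; that is larger than the card's mean error of 2.0 kcal/mol. The card tells the two forming bonds by their length: in each of its reactions the shorter one and the longer one; at the saddle point, the shorter forming bond (C6-C9 here): between 2.28 Å and 2.46 Å in eight of ten of the card's reactions, 2.37 Å by the card's estimate, 2.26 Å in the calculation; the longer forming bond (C4-C2 here): between 2.49 Å and 2.73 Å in eight of ten of the card's reactions, 2.56 Å by the card's estimate, 2.52 Å in the calculation.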